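`FC(F)(F)c1ccc([N:4]=[N+:8]=[N-:6])cc1.C/[CH:9]=[CH:5]/C>>C[C@H:9]1[N:4](c2ccc(C(F)(F)F)cc2)[N:8]=[N:6][C@@H:5]1C`

`C[Si](C)(C)[N:4]=[N+:8]=[N-:6].C/[CH:9]=[CH:5]/C>>C[Si](C)(C)[N:4]1[N:8]=[N:6][C@H:5](C)[C@H:9]1C`

Each of the two reactions drawn here, read from left to right, is a 1,3-dipolar cycloaddition of an azide to an alkene.

What stays the same in the 4-(trifluoromethyl)phenyl member and the trimethylsilyl member is the alkene and the chain of three azide nitrogens. The alkene is a four-carbon molecule whose double bond joins C9 and C5; each of these two carbons carries one methyl group and one hydrogen, and the two methyl groups stand trans across the double bond. The azide chain runs N4, N8, N6, and is drawn with two double bonds, a formal positive charge on the central N8 and a formal negative charge on the terminal N6. In both members two bonds form: N4-C9 and N6-C5. C9-C5 drops to a single bond, and N4-N8 drops to a single bond. N6-N8 is drawn as a double bond on both sides of the arrow. Each product holds every atom of its two partners. The one group that is changed stands on N4, an atom at which a new bond forms. In the 4-(trifluoromethyl)phenyl member, N4 is bonded directly to a carbon of a benzene ring, and a trifluoromethyl group occupies the para position of that ring. In the trimethylsilyl member, N4 is bonded directly to a silicon atom carrying three methyl groups. Each product is a five-membered ring of N4, N8, N6, C5 and C9, in which C5 and C9 each bear a methyl group and N4 bears the group of its member.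

All barriers here come from one level, B3LYP-D3(BJ)/def2-SVP, in the gas phase; one set of geometries, from B3LYP-D3(BJ)/def2-SVP, serves both kinds of energy, and the harmonic frequencies come from there too; a gap is called only where it is larger than 1.0 kcal/mol; both members' barriers are counted from the separated molecules; zero-point-corrected means that the zero-point energy of the harmonic vibrations is added to the electronic energy.

In electronic energy one finds a barrier of 12.8 kcal/mol for the 4-(trifluoromethyl)phenyl member and of 17.8 kcal/mol for the trimethylsilyl member: the 4-(trifluoromethyl)phenyl member has the lower barrier, by 5.0 kcal/mol.

For the 4-(trifluoromethyl)phenyl member the barrier in the zero-point-corrected energy is 13.9 kcal/mol, for the trimethylsilyl member it is 18.9 kcal/mol; between the two lies a gap of 5.0 kcal/mol, the 4-(trifluoromethyl)phenyl member being the lower.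

Going from electronic energy to the zero-point-corrected energy, the barrier of the 4-(trifluoromethyl)phenyl member moves by +1.1 kcal/mol, that of the trimethylsilyl member by +1.1 kcal/mol; the gap, the trimethylsilyl member's barrier less the 4-(trifluoromethyl)phenyl member's, stays at +5.0 kcal/mol: unchanged to the tenth.

For the 837 pairs counted in this class, which 758 reactions make up, the sizes of the moves have these medians: 1.2 kcal/mol for a barrier, 0.1 kcal/mol for a gap; for eight of ten gaps the move is 0.2 kcal/mol or less; taken over the 487 pairs whose gap is called in electronic energy: the same order in the zero-point-corrected energy in 466, the other order in none, too close to call in 21; this pair is one of those counted.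

Turning to a further pair of the class, carry the gap over from electronic energy to the zero-point-corrected energy unchanged and allow 0.2 kcal/mol, which covers eight cases of ten; the barriers themselves move at least twice as far: 1.2 kcal/mol in the median against 0.1 kcal/mol; these numbers are on the change of the kind of energy alone, not on how true the harmonic treatment is.

With 0.0 kcal/mol, the move of this pair's gap lies within the allowance of 0.2 kcal/mol; the 4-(trifluoromethyl)phenyl member has the lower barrier in electronic energy and in the zero-point-corrected energy alike: the order holds.

How often such an estimate holds was counted on some computed cases of the class; for further cases it may hold less often.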